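`C[c:3]1[n:2][n:9](-c2cccc(F)c2)[c:8](=O)[o:6]1>>C[C:3]#[N+:2][N-:9]c1cccc(F)c1.O=[C:8]=[O:6]`

`C[Si](C)(C)C[n:9]1[n:2][c:3](C)[o:6][c:8]1=O>>C[Si](C)(C)C[N-:9][N+:2]#[C:3]C.O=[C:8]=[O:6]`

One class holds both reactions shown: taken from left to right as drawn, either one is a loss of carbon dioxide from a 1,3,4-oxadiazol-2(3H)-one to a nitrile imine.

One swap between the two structures: the group on N9, a 3-fluorophenyl ring in the 3-fluorophenyl member and a (trimethylsilyl)methyl group in the (trimethylsilyl)methyl member. On the left-hand side of each reaction stands one molecule, a five-membered ring of C3, N2, N9, C8 and O6, with a methyl group on C3 and an exocyclic carbonyl oxygen on C8. On the right-hand side stand two molecules. One is carbon dioxide, built from C8, O6 and that carbonyl oxygen. The other is an open chain running from the methyl group through C3 and N2 to N9, with a positive formal charge on N2 and a negative one on N9. In both reactions C3-O6 breaks and N9-C8 breaks, and no bond joins two atoms that are unbonded on the left-hand side. C3-N2 is drawn as a triple bond on the right-hand side, C8-O6 as a double bond. The changed group is bonded directly to N9, an atom whose bond to C8 is gone, and on the right-hand side it stands on N9 at the charged end of the chain. In the 3-fluorophenyl member N9 holds a ring carbon, with the fluorine meta to it; in the (trimethylsilyl)methyl member N9 holds a methylene carbon, with the silicon on that carbon.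

A reaction energy is, for both members, the difference between the separate, relaxed molecules of the two sides, left-hand side subtracted from right-hand side; reactants and products keep the structures optimised at B3LYP-D3(BJ)/def2-SVP, where their harmonic frequencies are computed as well; a difference of 1.0 kcal/mol or less is too close to call; above that, the lower reaction energy is the more negative or less positive one; the level B3LYP-D3(BJ)/def2-SVP and the gas phase are common to the four reaction energies; each free energy is that of ideal gases at 1 atm and 298.15 K; both reactions split one molecule into two; the entropy gained with the new free motion enters only the free energy, with a minus sign.

Taken in electronic energy, the reaction energy is 44.1 kcal/mol in the 3-fluorophenyl member's case and 50.4 kcal/mol in the (trimethylsilyl)methyl member's: a difference of 6.3 kcal/mol, and the 3-fluorophenyl member lies lower.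

In free energy, 27.5 kcal/mol is computed as the reaction energy of the 3-fluorophenyl member, 34.0 kcal/mol as that of the (trimethylsilyl)methyl member; the difference comes to 6.5 kcal/mol, and the lower value belongs to the 3-fluorophenyl member.

Run the (trimethylsilyl)methyl member's reaction forwards and the 3-fluorophenyl member's backwards, on paper: the energy of that exchange is the (trimethylsilyl)methyl member's reaction energy less the 3-fluorophenyl member's.

The step from electronic energy to free energy changes the reaction energy of the 3-fluorophenyl member by -16.6 kcal/mol and that of the (trimethylsilyl)methyl member by -16.4 kcal/mol: the difference goes from +6.3 kcal/mol to +6.5 kcal/mol, a change of 0.2 kcal/mol.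

For this class the count runs over 86 pairs, which draw on 41 reactions: a reaction energy shifts by 16.4 kcal/mol in the median, a difference by 0.3 kcal/mol (sizes only); eight in ten differences change by 0.7 kcal/mol at most; ranking is possible in electronic energy for 49 pairs: in free energy the ranking comes out the same in 44, opposite in none, too close to call in 5; that count includes this pair.

In the case of one more pair from this class, the difference in free energy can be put equal to the one in electronic energy, a rule that is off by 0.7 kcal/mol or less eight times out of ten; the ranking is kept in 44 of 49 ranked pairs; one reaction energy alone shifts by 16.4 kcal/mol in the median, at least double the 0.3 kcal/mol of a difference; the counts compare one setting with the other and give no verdict on the harmonic treatment.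

Carried over unchanged, this pair's difference would be off by 0.2 kcal/mol, within the 0.7 kcal/mol allowed; the ranking is the same both times: the 3-fluorophenyl member lies lower in electronic energy and in free energy.

How often such an estimate holds was counted on some computed cases of the class; for further cases it may hold less often.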